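A: Here is the structure. `CC1=C(/C=[CH:5]/[C:1](=O)[N:6]2[CH2:4][CH2:3][CH:2]([NH:8]C=O)[CH2:9][CH2:7]2)C(C)(C)CCC1`

B: Start at the far end, at a cyclohexene ring with a methyl on the one alkene carbon and a pair of methyls on the ring carbon beside the other. From that ring an alkene chain runs out through C5 to the carbonyl carbon C1, and C1 is bonded to N6.

A: N6 belongs to a six-membered ring, N6-C4-C3-C2-C9-C7, which closes back on N6. C2 carries N8, and N8 carries a formyl group. The moving part is that ring, all six atoms of it.

B: No bond forms or breaks: this is a piperidine ring moving out of its chair. The chair is the one in which N8 on C2 is equatorial. The ring sets out as a chair and ends as a twist-boat. The origin of both geometries and energies is the neural network potential OrbMol v2.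

A: Take the blind forecast first.

B: The forecaster began from the familiar cost of a saturated carbocycle going from chair to twist-boat, then looked for what this ring changed. N6, an amide nitrogen conjugated with the carbonyl at C1 and the alkene beyond, was taken to stay nearly planar, with no axial substituent and softer torsions, and the ring seemed to lose fewer gauche and eclipsing penalties as it twisted. Against that, the planar nitrogen forced strain between the acyl group and the methylenes C4 and C7, and the amide conjugation had to survive the deformation, which left the forecaster looking for a slightly lower end point and little change in the barrier. The formamido group on C2 began equatorial and was judged to pay little on reaching an isoclinal position in the twist-boat. Its nitrogen hydrogen could lean towards the acyl oxygen for a small electrostatic gain, yet that oxygen lay near the ring plane and away from C2, and the forecaster allowed only trifling help. The methylated cyclohexenyl tail looked remote, a spectator that stayed conjugated. The forecast closed on a barrier just under the carbocycle figure and a twist-boat a little beneath its carbocycle figure.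

A: What did the climb cost?

B: Gas-phase electronic energy is meant, measured from the starting minimum. The ring crosses a barrier of 8.7 kcal/mol. The path started from a single initial conformer. The guess of 10.4 kcal/mol for the barrier came out 1.7 kcal/mol too high.

A: And the end of the step?

B: The step ends 4.3 kcal/mol above its start. The guess for the end minus the start, 4.5 kcal/mol, lay 0.2 kcal/mol too high. The twist-boat then faces a barrier of 4.4 kcal/mol for the way back.

A: How does the ring change shape along the way?

B: The total pucker of the ring is 0.57 Å in the chair, 0.60 Å at the top and 0.76 Å in the twist-boat.

A: And N6?

B: The angle sum at N6 goes from about 360° in the chair to 360° at the top and to about 360° in the twist-boat.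

A: What was the source trained on?

B: The potential was trained to match ωB97M-V in def2-TZVPD.

A: And the bond from the carbonyl carbon to the ring?

B: The departure from flat about C1-N6 is about 0° at the top.

A: What lies past the twist-boat?

B: The opposite chair lies beyond this step and was not calculated.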